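At the reactant end of the path, before any bond has started to change, the molecule is the closed ketone on the left of `O=[C:5]1[CH:3]=[C:1](Cl)[C@H:6]1Cl>>O=[C:5]=[CH:3]/[C:1](Cl)=[CH:6]/Cl`. The step drawn here, read from left to right, is an electrocyclic ring opening of a cyclobutenone to a vinylketene. The reactant `O=[C:5]1[CH:3]=[C:1](Cl)[C@H:6]1Cl` is a four-membered carbon ring with a ketone, one carbon-carbon double bond, two chlorine atoms and two hydrogen atoms. Going round from the carbonyl carbon, C5 bears the oxygen and is bonded to C3 and C6. C3 bears a hydrogen and is joined by the ring's double bond to C1. C1 bears a chlorine and is bonded to C6. C6 completes the circuit: it is a saturated carbon with a chlorine and a hydrogen, bonded back to C5, and it is the one stereocentre drawn. In the step, C5-C6 breaks. It is the one bond that breaks, and no bond forms between atoms that were apart, so the heavy atoms stay linked as a single chain: oxygen, C5, C3, C1, C6. C5-C3 rises to a double bond. C1-C6 rises to a double bond. C3-C1 drops to a single bond. The carbon-oxygen double bond at C5 is drawn alike on both sides. The product `O=[C:5]=[CH:3]/[C:1](Cl)=[CH:6]/Cl` is an open chain of the same atoms. C5 now has two neighbours, the oxygen and C3, with a double bond to each, and this is the ketene unit. C3 keeps its hydrogen and C1 keeps its chlorine, and a single bond now links the ketene unit to the alkene. C6 keeps its chlorine and its hydrogen and stands at the end of the chain as an alkene carbon, so the stereocentre of the reactant is gone. Both chlorines now sit on the two carbons of the alkene. At the breaking bond, one end carries the carbonyl oxygen and the other end a chlorine and a hydrogen. Next to these ends stand C3 with its hydrogen and C1 with the other chlorine. These four carbons bear nothing else. Counted from the minimum at the reactant end of the path, the energies are electronic, at B3LYP-D3(BJ)/def2-SVP in the gas phase; how far a bond has come is measured by the share made of its change in Wiberg bond order from end to end of the path. 20.9 kcal/mol up to the saddle point, -1.7 kcal/mol from end to end of the path. The saddle point in numbers: C5-C6 2.11 Å (bond order 0.39). The breaking bond has come 59% of its way at the saddle point; the 632 steps of its class computed alike show a median of 59%, eight of ten between 56% and 63%: this step lies inside that span. These steps split at their median reaction energy, -1.5 kcal/mol: the half with the lower reaction energies has its saddle points at a median of 58%, the other half at 60%: in this class the bonds have come less far at the saddle points of the steps with the lower reaction energies; this step is of the half with the lower reaction energies. Three classes, computed alike and ordered by their median reaction energies, each with that median and, behind it, the median of how far the bonds have come at its saddle points: a 1,3-dipolar cycloaddition of a nitrile imine to an alkyne, 149 steps: -107.9 kcal/mol, 15%; a Wolff rearrangement, 90 steps: -23.2 kcal/mol, 40%; this step's class, 632 steps: -1.5 kcal/mol, 59%. In this step's class the bonds have come within 4 points of the class's median in eight of ten or more of the steps: so much to allow for on a next step of the class; less far the lower that next step's reaction energy. At the more reliable ωB97M-V/def2-TZVP the median reaction energy for the Wolff rearrangement would be about -33 kcal/mol in place of -23.2 kcal/mol.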